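Bonds to make and break in `Cl[C:1](=[CH2:2])[CH:9]=[O:6].C1CO[CH:7]=[CH:4]C1>>Cl[C:1]1=[CH:9][O:6][C@H:4]2CCCO[C@H:7]2[CH2:2]1`, by label: C2-C7 forms, O6-C4 forms, C2-C1, C9-O6 and C7-C4 each drop to a single bond, and C1-C9 rises to a double bond. As drawn, from left to right, this step is a hetero-Diels-Alder reaction of a heterodiene with an alkene. The heterodiene is `[CH2:2]=[C:1](Cl)[CH:9]=[O:6]`, an aldehyde of three carbons. Its chain of four reacting atoms runs O6, C9, C1, C2: O6 is double-bonded to C9, C9 carries one hydrogen and is singly bonded to C1, and C1 is double-bonded to C2. C1 carries the chlorine, the one substituent on that chain besides hydrogen. C2 is a methylene end with two hydrogens. The alkene is `[CH:4]1=[CH:7]OCCC1`, a ring of six atoms with one oxygen and three methylene groups. Its double bond is C7-C4, and each of these two carbons carries one hydrogen. C7 is bonded to the ring oxygen, and C4 is bonded to a ring methylene. The pairing as drawn joins the methylene end C2 to C7, the carbon on the ring oxygen, and joins O6 to C4, the carbon on the ring methylene. At the saddle point the reacting atoms form a ring of six atoms, and the transition state is exo. New in `Cl[C:1]1=[CH:9][O:6][C@H:4]2CCCO[C@H:7]2[CH2:2]1` is a six-membered ring holding O6, which shares the edge C7-C4 with the ring of the alkene and carries the chlorine on its double bond C1-C9; C4 now bears O6, C7 now bears C2, and both are stereocentres as drawn. Electronic energies in the gas phase, barriers from the separated molecules; both levels on geometries from B3LYP-D3(BJ)/def2-SVP. Between M06-2X/def2-TZVP and ωB97M-V/def2-TZVP this step's barrier moves by +0.3 kcal/mol: from 27.2 kcal/mol to 27.5 kcal/mol. Eight of ten of the 153 steps of its class computed alike show a move between 0.0 kcal/mol and +0.8 kcal/mol, with a median of +0.4 kcal/mol: this step lies inside that span. A small median move, +0.4 kcal/mol: what counts on a next step of this class computed alike is the allowance, 0.4 kcal/mol around the barrier at M06-2X/def2-TZVP with the median added: it held in eight of ten or more of these steps. This step's own sum, 27.6 kcal/mol, misses its barrier at ωB97M-V/def2-TZVP by 0.1 kcal/mol: within the allowance; taken as it is, the barrier at M06-2X/def2-TZVP misses that at ωB97M-V/def2-TZVP by 0.3 kcal/mol; this step is itself among the 153 steps counted.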